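`COC(=O)[C:9]#[N+:3][N-:6]C.Cl[C:8]#[CH:4]`

Two bonds have to be made: C9-C4 forms and N6-C8 forms. Nothing is cut outright. The partners are `COC(=O)[C:9]#[N+:3][N-:6]C` and `Cl[C:8]#[CH:4]`, and the product is `COC(=O)[c:9]1[n:3][n:6](C)[c:8](Cl)[cH:4]1`.

What do the drawn structures say about the atoms involved? C9 carries the ester group and is drawn with a triple bond to N3. N3 bears the formal positive charge, and its neighbour N6 bears the formal negative charge and a methyl group. In the alkyne, C8 carries the chlorine and C4 carries the hydrogen. C9 meets C4 and N6 meets C8, so a ring closes through C9, N3, N6, C8 and C4. The product ring has five members, with the chlorine on the carbon next to the methylated nitrogen.

What happens to the multiple bonds? C9-N3 is drawn triple in the reactant and lies inside the ring of the product. C4-C8 is drawn triple in the alkyne and ends as a ring bond as well.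

Three things are open. Where on the path does the transition state lie? How high is it? And where do the two new bonds stand at the top and at the end?

Two conventions are needed for what comes next. For the energies, barriers are counted from the complex of the two partners; unless something else is named they are given in electronic energy, in the gas phase, at B3LYP-D3(BJ)/def2-SVP. For the bonds, the charges are IAO charges and the bond orders are of Wiberg's kind, in the IAO basis.

Where is the top? In the calculation the transition state lies at 19% of the stretch of the path in which the bonds change, and judged by how far the bond changes have come, the transition state is early. At the saddle point the reacting atoms form a ring of five atoms.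

What is there to look at in the molecule at that place? The two contacts that close the ring, C9 to C4 and N6 to C8, each with its distance and bond order: 19% into the stretch of the path in which the bonds change, the electronic energy at B3LYP-D3(BJ)/def2-SVP in the gas phase stands at 10.1 kcal/mol above the complex of the two partners; C9-C4 is 2.34 Å long (bond order 0.20), N6-C8 is 2.49 Å long (0.14).

How high is the climb? The geometry's own level yields a 10.1 kcal/mol barrier in electronic energy above the complex of the two partners at B3LYP-D3(BJ)/def2-SVP in the gas phase. A single-point energy on the same geometries leads to a 13.2 kcal/mol barrier in electronic energy above the complex of the two partners at ωB97M-V/def2-TZVP//B3LYP-D3(BJ)/def2-SVP in the gas phase.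

Does anything interrupt the way beyond the top? According to the computed profile, the path runs in one stage.

At which place does each new bond reach its midpoint? Followed along the path, C9-C4 is half changed at 46% of the stretch of the path in which the bonds change, and N6-C8 is half changed at 58% of that stretch.

What remains is the product end. The same two contacts are the thing to look at again, now as bonds of the ring, along with the energy of the closed ring relative to the complex: 98% into the stretch of the path in which the bonds change, the electronic energy at B3LYP-D3(BJ)/def2-SVP in the gas phase stands at 92.8 kcal/mol below the complex of the two partners; C9-C4 is 1.47 Å long (bond order 1.24), N6-C8 is 1.49 Å long (1.13).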